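Across `C1COC(C[C:2](=[O:4])[CH2:8][SiH3:6])O1>>C1COC(C[C:2]([O:4][SiH3:6])=[CH2:8])O1`, Si6-O4 forms and Si6-C8 breaks. The step drawn here, read from left to right, is a 1,3-shift of a silyl group from carbon to oxygen. The reactant, `[O:4]=[C:2]([CH2:8][SiH3:6])CC1OCCO1`, is a ketone: C2 is the carbonyl carbon, double-bonded to O4, and it carries two carbon substituents. One is the methylene C8, which bears the silyl group; Si6 holds three hydrogens beside its bond to C8. The other substituent is an unlabelled methylene that leads to a five-membered cyclic acetal, a ring of two oxygens and three carbons, attached through the ring carbon that stands between the two oxygens. In the reactant, Si6 and O4 are separated by C8 and C2. C2-O4 drops to a single bond and C8-C2 rises to a double bond. The product, `[CH2:8]=[C:2](CC1OCCO1)[O:4][SiH3:6]`, is a silyl enol ether in which O4 bears the silyl group and C8 is a terminal methylene end. The geometries come from B3LYP-D3(BJ)/def2-SVP; the barriers, electronic energies in the gas phase, count from the reactant at its lowest located minimum. This step's barrier is 31.2 kcal/mol at B3LYP/def2-SVP and 33.7 kcal/mol at B3LYP-D3(BJ)/def2-SVP: it moves by +2.5 kcal/mol. Among the 169 steps of its class computed alike the median move is +0.9 kcal/mol; between 0.0 kcal/mol and +1.7 kcal/mol lie eight of ten: this step lies over the upper end of that span. Take the barrier at B3LYP/def2-SVP of a next step computed alike and add the median of its class; the barrier at B3LYP-D3(BJ)/def2-SVP should lie within 0.9 kcal/mol of that: eight of ten or more of the counted steps lay inside. If nothing is added, this step's barrier at B3LYP/def2-SVP is 2.5 kcal/mol off the one at B3LYP-D3(BJ)/def2-SVP; once the median is added the distance is 1.6 kcal/mol (the sum: 32.1 kcal/mol): outside the allowance. This step is itself among the 169 steps counted.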